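Let us start with what is on the board, the single step `C[C:4]#[CH:9].CCO[BH:2]OCC>>CCO[B:2](OCC)/[CH:9]=[CH:4]/C`. On the left, C9 is the terminal carbon of the triple bond and still carries its own hydrogen, while C4 is the inner carbon and carries the methyl group. B2 carries two ethoxy groups and the hydrogen H2. On the right, B2 sits on C9 and the former H2 sits on C4, next to the methyl group. So two bonds form, C9-B2 and C4-H2, and one breaks, B2-H2. C9-C4 is triple on the left and double on the right. The methyl group stays on C4 and the ethoxy groups stay on B2 throughout the drawing.

The step drawn here, read from left to right, is a hydroboration of an alkyne by a free monomeric borane, boron and hydrogen adding to one side over four centres.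

The drawing tells us which atoms change partners. It gives us no energy, and one saddle point can carry several numbers, all of them correct. How high is the barrier of this step? From which starting point do we count it? How far does the value move when we keep the structures and change the method? And how far does it move when we surround the molecules with a continuum?

Before we write any energy, we fix our terms: the level is ωB97M-V/def2-TZVP//B3LYP-D3(BJ)/def2-SVP in the gas phase, the energies are given in electronic energy and a barrier is counted from the separated molecules, unless something else is named. For the saddle point of this step, the calculation gives a 33.7 kcal/mol barrier at ωB97M-V/def2-TZVP//B3LYP-D3(BJ)/def2-SVP in the gas phase, in electronic energy, above the separated molecules.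

Now the starting point. The two molecules also form a complex, and that minimum at the reactant end of the path is a zero of its own. Our second number for this saddle point is a 37.5 kcal/mol barrier at ωB97M-V/def2-TZVP//B3LYP-D3(BJ)/def2-SVP in the gas phase, in electronic energy, above the complex of the two partners. How far apart do the two zeros lie? Counted from the complex of the two partners the barrier in electronic energy at B3LYP-D3(BJ)/def2-SVP in the gas phase is 5.1 kcal/mol higher than counted from the separated molecules. The depth of the complex is no sharp number here: in a double-zeta basis close partners borrow each other's basis functions, and that lowers both the complex and the transition state by a few kcal/mol against the separated molecules.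

Next we hold the structures still and change only the method. One set of structures, the saddle point and the minima on both sides as optimised at B3LYP-D3(BJ)/def2-SVP, gives a barrier in electronic energy above the separated molecules in the gas phase of 31.3 kcal/mol at B3LYP-D3(BJ)/def2-SVP, 34.1 kcal/mol at M06-2X/6-311+G(d,p), 25.6 kcal/mol at PBE0-D3(BJ)/def2-SVP, 34.2 kcal/mol at ωB97X-D/def2-TZVP and 33.7 kcal/mol at ωB97M-V/def2-TZVP. We then take the shifts one at a time. From B3LYP-D3(BJ)/def2-SVP to M06-2X/6-311+G(d,p)//B3LYP-D3(BJ)/def2-SVP the barrier, counted from the separated molecules, rises by 2.8 kcal/mol; both barriers are in electronic energy in the gas phase. Next on the board, from B3LYP-D3(BJ)/def2-SVP to ωB97X-D/def2-TZVP//B3LYP-D3(BJ)/def2-SVP the barrier, counted from the separated molecules, rises by 2.9 kcal/mol; both barriers are in electronic energy in the gas phase. Then comes the third entry: from B3LYP-D3(BJ)/def2-SVP to PBE0-D3(BJ)/def2-SVP//B3LYP-D3(BJ)/def2-SVP the barrier, counted from the separated molecules, falls by 5.7 kcal/mol; both barriers are in electronic energy in the gas phase.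

Last, the continuum models go on the board, two for each medium. Going from the gas phase to a conductor-like polarizable continuum model of toluene at B3LYP-D3(BJ)/def2-SVP, in electronic energy, moves the barrier, counted from the separated molecules, by 0.7 kcal/mol: the two values count as about the same. Beside it we note that going from the gas phase to the SMD (solvation model based on density) continuum model of toluene at B3LYP-D3(BJ)/def2-SVP, in electronic energy, moves the barrier, counted from the separated molecules, by 0.4 kcal/mol: the two values count as about the same. The second medium comes next, and going from the gas phase to a conductor-like polarizable continuum model of acetonitrile at B3LYP-D3(BJ)/def2-SVP, in electronic energy, lowers the barrier, counted from the separated molecules, by 1.4 kcal/mol. In the same column, going from the gas phase to the SMD (solvation model based on density) continuum model of acetonitrile at B3LYP-D3(BJ)/def2-SVP, in electronic energy, moves the barrier, counted from the separated molecules, by 1.0 kcal/mol: the two values count as about the same.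

Where does the step lead? The step has a reaction energy of -42.9 kcal/mol at ωB97M-V/def2-TZVP//B3LYP-D3(BJ)/def2-SVP in the gas phase, in electronic energy, between the minima at the two ends of the path. It also has a reaction energy of -45.2 kcal/mol at B3LYP-D3(BJ)/def2-SVP in the gas phase, in electronic energy, between the minima at the two ends of the path.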